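At the reactant end of the path no bond has started to change, and everything there is to know sits in the drawing. Written out with labels on the atoms that take part, the step runs `Clc1cccc([C:7]2=[C:1](Cl)[C@@H:9]3CC[C@H:8]2[C:3]3=[O:6])c1>>[O+:6]#[C-:3].Clc1cccc([C:7]2=[CH:8]CC[CH:9]=[C:1]2Cl)c1`. The starting material is the bridged ketone `O=C1[C@H]2CC[C@@H]1C(c1cccc(Cl)c1)=C2Cl`, and the two products are carbon monoxide, `[C-]#[O+]`, and the diene `ClC1=CCCC=C1c1cccc(Cl)c1`. The step drawn here, read from left to right, is a cheletropic loss of carbon monoxide from a cyclic ketone to a diene.

Walk round the ketone atom by atom. The carbonyl carbon C3 carries O6 and has two carbon neighbours, C8 and C9, the two bridgeheads. Each bridgehead carries one hydrogen. Apart from the route through C3, two other routes link C8 and C9. One is a plain chain of two methylene groups with nothing on it. The other is the double bond between C7 and C1, with C7 attached to C8 and C1 attached to C9. These two routes close a six-membered carbon ring, and the carbonyl carbon spans that ring as a one-carbon bridge.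

The substituents all stand on the double bond. C7 carries an aryl group, a benzene ring with a chlorine meta to the point of attachment. C1 carries a chlorine atom directly. The two bridgeheads therefore differ as drawn: C8 has the aryl-bearing carbon as its neighbour, and C9 has the chlorine-bearing carbon as its neighbour. The carbonyl group stands next to both of them.

Now the bonds. Two bonds break, C9-C3 and C8-C3, and with both of them gone the carbonyl carbon leaves the ring system with its oxygen as carbon monoxide. C3-O6 is drawn double in the ketone and triple in the small product. No bond forms between atoms that were apart in the ketone: one molecule goes in and two come out. In the six-membered ring that remains, C9-C1 rises to a double bond, C7-C8 rises to a double bond, and C1-C7 drops to a single bond. The two methylene groups take part in none of these changes. In the diene, C8 and C9 are the two ends, each with its one hydrogen, and the inner carbons C7 and C1 keep the aryl group and the chlorine.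

At B3LYP-D3(BJ)/def2-SVP in the gas phase: electronic energies, counted from the minimum at the reactant end of the path; a bond's progress is the share made of its change in Wiberg bond order between the path's two ends. The barrier comes to 35.7 kcal/mol, the reaction energy to +10.1 kcal/mol. The saddle point has C9-C3 at 2.16 Å (bond order 0.36) and C8-C3 at 2.05 Å (bond order 0.42). The 333 steps of its class, computed alike, have a median of 58% for how far the two breaking bonds have come at the saddle point, and eight of ten lie between 56% and 60%; here it is 57% on the mean: this step lies at the lower edge of that span, within a point of its end. These steps split at their median reaction energy, +28.4 kcal/mol: the less uphill half has its saddle points at a median of 57%, the other half at 58%: within a point of each other: in this class the two halves do not part; this step is of the less uphill half. Its class beside two others computed alike, in the order of their median reaction energies; each gives that median and the median of how far the bonds have come at the saddle points: 166 steps of the kind an intramolecular Diels-Alder reaction: -36.3 kcal/mol, 35%; 162 steps of the kind a [3,3]-sigmatropic rearrangement of an allylic cyanate or thiocyanate to an isocyanate or isothiocyanate: -29.8 kcal/mol, 38%; this step's own class, 333 steps: +28.4 kcal/mol, 58%. On a next step of this step's class allow for 2 points to either side of the class's median: eight of ten or more of its steps lie within that.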